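A forecaster with only the structures in view could see which atoms are bonded, which groups sit where and which bonds must form; it could see no energy, no length and no bond order of the calculation. The reaction as drawn is `O=c1o[cH:8][cH:3][c:1](-c2ccccc2)[cH:7]1.Cl[C:2]#[CH:4]>>O=C1O[C@@H:8]2[CH:3]=[C:1](c3ccccc3)[C@H:7]1[CH:4]=[C:2]2Cl`. The step drawn here, read from left to right, is a Diels-Alder reaction of a 2-pyrone with an alkyne. Partner A is `O=c1[cH:7][c:1](-c2ccccc2)[cH:3][cH:8]o1`, which bears C1, C3, C7 and C8, and partner B is `[CH:4]#[C:2]Cl`, which bears C2 and C4.

Partner A is a six-membered ring that holds one ring oxygen beside a carbonyl carbon. C8 is bonded to the ring oxygen, and C7 is bonded to the carbonyl carbon. C3 and C1 lie between them, and the phenyl group stands on C1. In partner B, C2 bears the chlorine and C4 bears a hydrogen. Two new bonds are drawn, C7-C4 and C8-C2, and they bridge the ring across C7 and C8. In the product, C1-C3 and C4-C2 are drawn as double bonds, and C7-C1 and C3-C8 are drawn as single bonds.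

From these structures the forecaster reasoned that partner A would be a reluctant diene. It thought the ring would have to surrender some stabilisation as C7 and C8 pyramidalise. It argued that the ester conjugation would lower the reactivity of the ring further. It judged that partner B would be a weak dienophile. The forecaster reasoned that the chlorine would withdraw density and push it back through its lone pairs. It concluded that neither partner would be strongly polarised toward the other. It thought that bending the linear alkyne would add a further price. It concluded that the barrier would stand above those of activated partners.

The two forming bonds were not expected to be equal. The forecaster reasoned that C4 would carry the larger share of the frontier density of the alkyne. It mistook C7 for the more accessible end of the diene, though C7, between the carbonyl carbon and the phenyl-bearing C1, is more hindered than C8. It expected the chlorine on C2 and the ring oxygen at C8 to impede the contact between those two atoms. It also expected the chlorine lone pairs to repel the incoming centre. It concluded that C7-C4 would be the shorter bond at the transition state and that C8-C2 would be the longer one.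

On the look of the transition state, the forecaster reasoned that the loss of ring stabilisation would pull it toward the product. It expected long partial bonds to pull the other way. It concluded that the transition state would be central.

The energies come next. Barriers are counted from the complex of the two partners; unless something else is named they are given in electronic energy, in the gas phase, at ωB97M-V/def2-TZVP//B3LYP-D3(BJ)/def2-SVP. The step as a whole carries a -41.1 kcal/mol reaction energy in electronic energy between the minima at the two ends of the path at ωB97M-V/def2-TZVP//B3LYP-D3(BJ)/def2-SVP in the gas phase. The climb to the transition state comes out as a barrier of 28.1 kcal/mol in electronic energy above the complex of the two partners at ωB97M-V/def2-TZVP//B3LYP-D3(BJ)/def2-SVP in the gas phase. The blind forecast of 27.0 kcal/mol for the barrier in electronic energy above the complex of the two partners at ωB97M-V/def2-TZVP//B3LYP-D3(BJ)/def2-SVP in the gas phase lies 1.1 kcal/mol under the calculated value and counts as a hit.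

The frontier orbitals of the two partners can be set side by side: the gap from the HOMO of partner A to the LUMO of partner B at B3LYP-D3(BJ)/def2-SVP, 7.5 eV, is larger than the gap from the HOMO of partner B to the LUMO of partner A at B3LYP-D3(BJ)/def2-SVP, 5.4 eV. The path runs in one stage.

The geometry of the saddle point answers the question of the two contacts. On the unsubstituted alkyne carbon, the optimised structure has a C7-C4 distance of 2.26 Å at the transition state, set against a C7-C4 distance of 1.52 Å at the product end of the path. The blind forecast of 2.15 Å for C7-C4 at the transition state is 0.11 Å shorter than the calculated value and counts as a hit. On the carbon that bears the chlorine, the calculation shows a C8-C2 distance of 2.25 Å, set against a C8-C2 distance of 1.52 Å at the product end of the path. The blind forecast of 2.38 Å for C8-C2 at the transition state is 0.13 Å longer than the calculated value and counts as a hit. C7-C4 at the transition state, 2.26 Å, and C8-C2, 2.25 Å, are about the same.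

The electronic structure of the same point comes last. By bond order is meant the Wiberg bond order in the IAO basis, by charge the IAO charge, at B3LYP-D3(BJ)/def2-SVP. The two forming bonds carry a C7-C4 bond order of 0.32 at the transition state and a C8-C2 bond order of 0.30. Inside the ring of partner A, the transition state shows a C1-C3 bond order of 1.37, a C7-C1 bond order of 1.36 and a C3-C8 bond order of 1.41. The alkyne unit stands at a C4-C2 bond order of 2.43. Along the path, C7-C4 stands at 32% of its change in bond order, and C8-C2 stands at 31% of its change in bond order. C7-C4 and C8-C2 are about equally far along at the transition state, with a synchronicity of 0.97 at the transition state. On average the two forming bonds stand at 31% of their change in bond order at the transition state. The blind forecast that the transition state would be central does not hold: this is an early transition state.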